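Read as drawn, the methylsulfonyl member `C[C@@]1(S(C)(=O)=O)C[C@:2]2(C)[N:6]=[N:1][C@H:3]1[N:8]=[N:9]2` and the methyl member `CC1(C)C[C@:2]2(C)[N:9]=[N:8][C@H:3]1[N:1]=[N:6]2` share one bicyclic skeleton. The bridgeheads are C2, which bears a methyl group, and C3, which bears a hydrogen. Three bridges link them: the pair N6 and N1, the pair N9 and N8, and a two-carbon bridge. In that two-carbon bridge, the carbon bonded to C3 holds a methyl group in both members. Its second substituent is the one change: a methylsulfonyl group in one member, a methyl group in the other. The change therefore sits next to a reacting atom, one bond from C3 and two bonds from C2.

In the step, C2-N9 and N8-C3 break, and N8 and N9 leave as dinitrogen. C2-N6 rises to a double bond, C3-N1 rises to a double bond, N8-N9 rises to a triple bond, and N1-N6 drops to a single bond.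

The forecaster reasoned that the effect of the group would be indirect. It reasoned that the flattening ring would ease the methylsulfonyl group on its quaternary carbon more than the second methyl group of the other member. It thought that the pull of the sulfonyl group on C3 would add to this. The forecaster expected the methylsulfonyl member to have the lower barrier, and it guessed a figure for the gap.

Unless something else is named, an energy here is an electronic energy at ωB97M-V/def2-TZVP on geometries from B3LYP-D3(BJ)/def2-SVP in the gas phase, and a barrier is counted from the reactant at its lowest located minimum. The blind forecast that the methylsulfonyl member would have the lower barrier holds: the barrier in electronic energy above the reactant at its lowest located minimum at ωB97M-V/def2-TZVP//B3LYP-D3(BJ)/def2-SVP in the gas phase for the methyl member, 12.7 kcal/mol, is higher than that for the methylsulfonyl member, 10.7 kcal/mol. On the size of the gap, the blind forecast of 2.0 kcal/mol for the gap by which the methylsulfonyl member would lie below the other, both barriers taken in electronic energy above the reactant at its lowest located minimum at ωB97M-V/def2-TZVP//B3LYP-D3(BJ)/def2-SVP in the gas phase, came out exactly right, which counts as a hit. Read from one member to the other, the barrier in electronic energy above the reactant at its lowest located minimum at ωB97M-V/def2-TZVP//B3LYP-D3(BJ)/def2-SVP in the gas phase of the methylsulfonyl member lies 2.0 kcal/mol below that of the methyl member.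

Each transition state can now be taken bond by bond. By bond order is meant the Wiberg bond order in the IAO basis, at B3LYP-D3(BJ)/def2-SVP. N8-C3 ends on C3, the atom bonded to the carbon that bears the changed group, and it is the first bond to ask about. Set side by side, the two members are about the same in the N8-C3 distance, the share of its change in bond order that C2-N9 has made and the share of its change in bond order that N8-C3 has made, all at the transition state.

The other breaking bond is C2-N9, at the far end of the skeleton from the change. For this bond, C2-N9 at the transition state of the methylsulfonyl member, 1.81 Å, is shorter than that bond at the transition state of the methyl member, 1.85 Å.

Within each member the two breaking bonds can also be set against one another. C2-N9 at the transition state of the methyl member, 1.85 Å, is longer than N8-C3, 1.79 Å, while at the transition state of the methyl member, C2-N9 and N8-C3 are about equally far along. For the other member, C2-N9 at the transition state of the methylsulfonyl member, 1.81 Å, and N8-C3, 1.79 Å, are about the same, and C2-N9 and N8-C3 are about equally far along at the transition state of the methylsulfonyl member.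

Where the step ends, with dinitrogen released, the reaction energy in electronic energy between the separate, relaxed molecules of the two sides at ωB97M-V/def2-TZVP//B3LYP-D3(BJ)/def2-SVP in the gas phase for the methylsulfonyl member, -38.1 kcal/mol, is lower than that for the methyl member, -36.0 kcal/mol. A second comparison of the two barriers closes the case: the barrier in electronic energy above the reactant at its lowest located minimum at B3LYP-D3(BJ)/def2-SVP in the gas phase for the methyl member, 9.9 kcal/mol, is higher than that for the methylsulfonyl member, 7.7 kcal/mol.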